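I start with the drawing: `CC(=O)OC[C:2](=[CH2:8])[N-:4][N+:1]#[C:9]C>>CC(=O)OC[C:2]1=[N:4][N:1]=[C:9](C)[CH2:8]1`. I read the left side atom by atom. C2 carries three things: a methylene arm that ends in an acetate ester, the terminal C8 through a double bond, and N4. C8 carries two hydrogens. N4 bears a formal negative charge. N1, its neighbour, bears a formal positive charge. C9 stands on the other side of N1, joined to it by a triple bond, and C9 carries a methyl group. So the chain runs C8, C2, N4, N1, C9. Its two ends are C8 and C9.

Now I read the right side the same way. Those two ends are joined: C9-C8 forms. One bond forms in this step. The right side holds a ring of five atoms. Its members are C2, N4, N1, C9 and C8. The ester arm stays on C2, outside the ring, and the methyl group stays on C9. C8 is bonded to C9 and C2. The right side shows no formal charges. C2-C8 drops to a single bond. N4-C2 rises to a double bond. C9-N1 is drawn triple on the left and double on the right.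

As drawn, from left to right, this step is a 1,5-electrocyclisation of an N-vinyl nitrile imine.

I fix two conventions now. Energies are given in electronic energy at B3LYP-D3(BJ)/def2-SVP in the gas phase, unless something else is named, and a barrier is counted from the minimum at the reactant end of the path. Also, by bond order is meant the Wiberg bond order in the IAO basis.

The bond to watch is C9-C8. The calculation finds that at 2% of the stretch of the path in which the bonds change the electronic energy at B3LYP-D3(BJ)/def2-SVP in the gas phase is 12.5 kcal/mol above the minimum at the reactant end of the path, with C9-C8 at 2.70 Å (bond order 0.14).

I walk on along the path. Where does the transition state lie? The transition state lies at 29% of the stretch of the path in which the bonds change. How high does it stand? The climb comes out as a barrier of 16.7 kcal/mol in electronic energy above the minimum at the reactant end of the path at B3LYP-D3(BJ)/def2-SVP in the gas phase. Beside that stands a barrier of 13.9 kcal/mol in electronic energy above the minimum at the reactant end of the path at ωB97M-V/def2-TZVP//B3LYP-D3(BJ)/def2-SVP in the gas phase. The path has a single stage.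

How far has the bond change come at the transition state? Judged by how far the bond change has come at the transition state, 26% (under 40% early, over 60% late), the transition state is early; the per cent of the stretch says where it lies on the way, which is another measure.

And where does C9-C8 reach its midpoint? C9-C8 is half changed at 48% of the stretch of the path in which the bonds change.

I keep my eye on the same two atoms, C9 and C8. I read C9-C8 again: at 75% of the stretch of the path in which the bonds change the electronic energy at B3LYP-D3(BJ)/def2-SVP in the gas phase is 6.0 kcal/mol below the minimum at the reactant end of the path, with C9-C8 at 1.91 Å (bond order 0.82).

The point at 75% of that stretch is not the path's end: its energy stands 34.3 kcal/mol above the minimum at the product end of the path. Overall the step has a -40.3 kcal/mol reaction energy in electronic energy between the minima at the two ends of the path at B3LYP-D3(BJ)/def2-SVP in the gas phase. B3LYP-D3(BJ)/def2-SVP puts this step's reaction energy too high: on the same geometries ωB97M-V/def2-TZVP gives -51.3 kcal/mol.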